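`O=[c:2]1[o:3][c:8](-c2cccc(-c3cc(F)cc(F)c3)c2)[n:7][s:5]1`

On the left of this reaction you see a five-membered ring with an aryl group on C8 and a carbonyl oxygen on C2: `O=[c:2]1[o:3][c:8](-c2cccc(-c3cc(F)cc(F)c3)c2)[n:7][s:5]1>>O=[C:2]=[O:3].Fc1cc(F)cc(-c2cccc([C:8]#[N+:7][S-:5])c2)c1`. As drawn, from left to right, this step is a loss of carbon dioxide from a 1,3,4-oxathiazol-2-one to a nitrile sulfide.

What is in that ring? Going round it from C2, you meet O3, then C8, then N7, then S5, and S5 is joined back to C2. C2 therefore carries three oxygen or sulfur neighbours: its carbonyl oxygen, O3 and S5. C8 stands between O3 and N7 and bears the only carbon substituent on the ring. N7 and S5 carry nothing beyond their ring neighbours, and you will find no hydrogen on any ring atom.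

What is the aryl group on C8? It is a phenyl ring, and meta to its link with C8 it bears a second phenyl ring. That outer ring holds two fluorines, each meta to the bond between the two rings. Does the aryl group take part? Its bonds stay as drawn on both sides of the arrow.

Which bonds change? Two bonds break: C8-O3 and S5-C2. The ring opens at both, and you are left with two separate molecules. C2 leaves with O3 and its carbonyl oxygen as carbon dioxide, and C2-O3 rises to a double bond. What remains on the other side? C8 keeps its aryl group and now has a triple bond to N7. N7 still holds S5, and the drawing puts a formal positive charge on N7 and a formal negative charge on S5.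

Barriers from the reactant at its lowest located minimum, in electronic energy, in the gas phase, on geometries optimised at B3LYP-D3(BJ)/def2-SVP. At B3LYP/def2-SVP this step's barrier is 34.3 kcal/mol, at B3LYP-D3(BJ)/def2-SVP 34.1 kcal/mol: a move by -0.2 kcal/mol. In its class, 97 steps computed alike, the same change comes to -0.2 kcal/mol in the median and to between -0.4 kcal/mol and -0.1 kcal/mol in eight of ten: this step lies inside that span. The class's median move, -0.2 kcal/mol, is small: what counts on a next step of this class computed alike is the allowance: the barrier at B3LYP/def2-SVP with the median added came within 0.2 kcal/mol of the barrier at B3LYP-D3(BJ)/def2-SVP in eight of ten or more of these steps. Tried on this step: 34.1 kcal/mol expected, 34.1 kcal/mol found at B3LYP-D3(BJ)/def2-SVP: off by 0.0 kcal/mol, inside the allowance. On the same geometries the more reliable ωB97M-V/def2-TZVP gives this step a barrier of 41.8 kcal/mol.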